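Which bonds have to be made and broken here, and between which labelled atoms? You can read them from the reaction as drawn: `COC(=O)[C@@]1(SC)C[C@H:4]2[N:8]=[N:5][C@:2]1(C)[N:6]=[N:9]2>>COC(=O)[C@@]1(SC)C[CH:4]=[N:8][N:5]=[C:2]1C.[N:9]#[N:6]`.

The step drawn here, read from left to right, is a retro-Diels-Alder loss of dinitrogen from the bicyclic adduct of an azine and an alkene.

Two bonds break, C2-N6 and N9-C4. Which pairs of atoms are newly joined? None are: every bond on the product side links two atoms that are already bonded on the reactant side, and what is new there is the multiplicity of bonds.

Now take each side in turn. On the left you have one molecule, a bicycle with C2 and C4 as its bridgeheads. Three bridges of two atoms each connect them. One bridge is N5 and N8, joined by a double bond, with N5 on C2 and N8 on C4. The second is N6 and N9, also joined by a double bond, with N6 on C2 and N9 on C4. The third is carbon: a methylene group on C4 and, next to it, a ring carbon on C2 that carries a methyl ester group and a methylthio group.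

On the right you have two molecules. One is dinitrogen, in which N6-N9 rises to a triple bond. The other is a six-membered ring of four carbons and two nitrogens. In this ring, C2-N5 rises to a double bond, C4-N8 rises to a double bond, and N8-N5 drops to a single bond.

What sits at the two carbons that part from dinitrogen? C2 carries a methyl group, and C4 carries a hydrogen.

The energies are electronic, in the gas phase; reaction energies are differences between the separate, relaxed molecules of the two sides; one set of geometries, optimised at B3LYP-D3(BJ)/def2-SVP, serves both levels.

The reaction energy of this step is -36.4 kcal/mol at B3LYP-D3(BJ)/def2-SVP, -39.8 kcal/mol at ωB97M-V/def2-TZVP: a shift of -3.4 kcal/mol.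

In this class, with 538 steps counted, the median shift is -3.1 kcal/mol, with eight of ten between -3.6 kcal/mol and -2.4 kcal/mol; this step is among those counted and lies inside that span.

Given a further step of the class, its reaction energy at B3LYP-D3(BJ)/def2-SVP less 3.1 kcal/mol stands for the one at ωB97M-V/def2-TZVP, usually to within 0.7 kcal/mol, as far as that span reaches from the median; what the margin covers is the shift's spread among the counted steps, not the error of either level.

On this step: -36.4 kcal/mol less 3.1 kcal/mol gives -39.5 kcal/mol; the value computed at ωB97M-V/def2-TZVP is -39.8 kcal/mol, a gap of 0.3 kcal/mol, inside the margin.

How often such an estimate holds was counted on some computed cases of the class; for further cases it may hold less often.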